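Trust only the drawing, to begin with: `C=C/[CH:2]=[N+:8](/C)[O-:7].C[C:9](C)=[S:4]>>C=C[C@H:2]1[N:8](C)[O:7][C:9](C)(C)[S:4]1`. In the left-hand molecule C2 carries a vinyl group and one hydrogen and is double-bonded to N8. N8 bears a methyl group and a formal positive charge, and O7 sits on N8 with a formal negative charge. In the other molecule C9 carries two methyl groups and is double-bonded to S4. The step drawn here, read from left to right, is a 1,3-dipolar cycloaddition of a nitrone to a thiocarbonyl group.

Two bonds form: C2-S4 and O7-C9. C2-N8 drops to a single bond, and S4-C9 drops to a single bond. The structure on the right holds a five-membered ring, and its formal charges are gone. Each group keeps its atom: the vinyl group on C2, the methyl group on N8, both methyl groups on C9. S4 ends up bonded to C2 and C9, and O7 to N8 and C9. The two carbons of the vinyl group stand unchanged on both sides of the arrow.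

Energies and distances lie outside a drawing, and for those the calculation has to speak. Its terms come ahead of any number: the level is B3LYP-D3(BJ)/def2-SVP in the gas phase and the energies are given in electronic energy, unless something else is named; a barrier is counted from the complex of the two partners. One term more: the bond orders are of Wiberg's kind, in the IAO basis.

Now the two pairs of atoms that must join. How long are C2-S4 and O7-C9 at a point on the climb? 26% into the stretch of the path in which the bonds change, the electronic energy at B3LYP-D3(BJ)/def2-SVP in the gas phase stands at 3.4 kcal/mol above the complex of the two partners; C2-S4 is 2.88 Å long (bond order 0.08), O7-C9 is 2.32 Å long (0.15).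

Where does the transition state lie? The transition state lies at 56% of the stretch of the path in which the bonds change. And how high is that point? The calculation finds a barrier of 6.9 kcal/mol in electronic energy above the complex of the two partners at B3LYP-D3(BJ)/def2-SVP in the gas phase. Beside it stands a barrier of 7.7 kcal/mol in electronic energy above the complex of the two partners at ωB97M-V/def2-TZVP//B3LYP-D3(BJ)/def2-SVP in the gas phase.

How far have the bond changes come at that point, judged bond by bond? Judged by how far the bond changes have come at the transition state, 42% on average (under 40% early, over 60% late), the transition state is central; the per cent of the stretch says where it lies on the way, which is another measure. Along the path the bonds change in one stage.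

Back to C2-S4 and O7-C9, on the far side of the transition state: how long are they there, and where does the energy stand? 98% into the stretch of the path in which the bonds change, the electronic energy at B3LYP-D3(BJ)/def2-SVP in the gas phase stands at 6.6 kcal/mol below the complex of the two partners; C2-S4 is 2.02 Å long (bond order 0.81), O7-C9 is 1.48 Å long (0.88).

Look closer: at 98% of that stretch the path is not yet at its end: the energy there lies 2.3 kcal/mol above the minimum at the product end of the path. The step as drawn carries a reaction energy in electronic energy between the minima at the two ends of the path at B3LYP-D3(BJ)/def2-SVP in the gas phase that comes to -8.9 kcal/mol.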